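What could the forecaster see, and what was hidden from it? It saw the drawn reactant `[H]/[N:9]=[CH:2]/[C:7](C)(C)[C:4](C)(N)[OH:6]`, the two drawn products `C[C:7](C)=[CH:2][NH2:9]` and `C[C:4](N)=[O:6]`, and the list of bonds that change. It saw no energy, no length and no bond order.

The drawing alone tells this much. H6 sits on O6, and O6 sits on C4, which also bears a methyl group and an amino group. C4 is joined to C7, which bears two methyl groups, and C7 is joined to C2, the carbon of the imine whose nitrogen is N9. In the step N9-H6 forms, O6-H6 breaks and C4-C7 breaks. C4-O6 rises to a double bond, C7-C2 rises to a double bond, and N9-C2 drops to a single bond. The reacting atoms N9, C2, C7, C4, O6 and H6 form a ring of six atoms at the transition state.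

How did the reasoning go from there? The forecaster reasoned that the amino group on C4 would make the emerging carbonyl an amide, and that this should make the new carbon-oxygen double bond especially favourable. It reasoned that the two methyl groups on C7 would give a trisubstituted double bond. The forecaster thought N9 would accept the hydrogen readily in a cyclic arrangement. The barrier was therefore expected to lie under that of a plain fragmentation of the retro-aldol kind. For the geometry, the forecaster pictured a fairly synchronous event. The carbon-carbon bond should be stretched clearly beyond its usual length, and the hydrogen was expected roughly midway but still somewhat closer to the oxygen it leaves. With hydrogen transfer and cleavage both advanced, the forecaster judged that the transition state would be central.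

What has to be known before any of this can be weighed? To begin with, where the atoms stand. For the bond that ties the two fragments, the optimised structures have C4-C7 at 1.58 Å at the reactant end of the path and then C4-C7 at 2.07 Å at the transition state. On this distance, the forecast of 2.05 Å for C4-C7 is 0.02 Å shorter than the calculated value and counts as a hit.

Where is the hydrogen? The bond it leaves starts as O6-H6 at 0.98 Å at the reactant end of the path, and the saddle point shows O6-H6 at 1.24 Å at the transition state beside N9-H6 at 1.24 Å. The forecast of 1.20 Å for O6-H6 is 0.04 Å shorter than the calculated value and counts as a hit.

Lengths of different kinds of bond are awkward to set side by side, so what other measure is there? A convention is needed here: the charges are IAO charges and the bond orders are of Wiberg's kind, in the IAO basis, at B3LYP-D3(BJ)/def2-SVP. By this measure, N9-H6 has covered 53% of the way to its product bond order at the transition state, and O6-H6 has covered 53% of the way to its product bond order. For the carbon-carbon bond, C4-C7 has covered 50% of the way to its product bond order. The bonds of the ring that only change their order can be asked the same question, and the calculation finds C4-O6 with a bond order of 1.26, C7-C2 with a bond order of 1.26 and N9-C2 with a bond order of 1.55. Does the hydrogen carry a different charge while it travels? The computed values are H6 with a charge of 0.33 e at the reactant end of the path and H6 with a charge of 0.28 e at the transition state. Over the whole set, on average the three forming and breaking bonds stand at 52% of their change in bond order. As to where the saddle point lies on the way, the blind forecast that the transition state would be central holds: the saddle point is central.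

What remains is the height of the climb, and an energy means nothing until its terms are fixed: energies are given in electronic energy at ωB97M-V/def2-TZVP//B3LYP-D3(BJ)/def2-SVP in the gas phase, unless something else is named, and a barrier is counted from the minimum at the reactant end of the path. How do the two ends compare? The step comes with a reaction energy of -8.3 kcal/mol in electronic energy between the minima at the two ends of the path at ωB97M-V/def2-TZVP//B3LYP-D3(BJ)/def2-SVP in the gas phase. And the top? Passing through the six-membered ring costs a barrier of 33.8 kcal/mol in electronic energy above the minimum at the reactant end of the path at ωB97M-V/def2-TZVP//B3LYP-D3(BJ)/def2-SVP in the gas phase. Against that value, the blind forecast of 32.0 kcal/mol for the barrier in electronic energy above the minimum at the reactant end of the path at ωB97M-V/def2-TZVP//B3LYP-D3(BJ)/def2-SVP in the gas phase lies 1.8 kcal/mol under the calculated value and counts as a hit.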